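Let us begin with the ring of atoms in which the bonds change, and for that you need the reaction as drawn: `CC(=O)c1ccc(/[CH:9]=[S+:2]/[O-:4])cc1.CC(=O)[C:1]#[CH:3]>>CC(=O)c1ccc([C@@H:9]2[S:2][O:4][C:1](C(C)=O)=[CH:3]2)cc1`. Which atoms make up that ring? Take three from the sulfur-bearing molecule, C9, S2 and O4, and two from the alkyne, C3 and C1: at the transition state these form a ring of five atoms.

What do you see in the sulfur-bearing molecule? There is a benzene ring with an acetyl group on one carbon and, on the opposite carbon, the chain C9, S2, O4. C9 carries one hydrogen and is double-bonded to S2. S2 bears a formal plus charge, O4 bears a formal minus charge, and a single bond joins them.

And the other molecule? Its carbon-carbon triple bond is C3-C1. C3 is the terminal carbon and carries one hydrogen, while C1 carries an acetyl group.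

Now read across the arrow. Which new bonds must you draw? There are two: C9-C3 forms, and O4-C1 forms. Each end of the chain C9, S2, O4 is thus joined to one carbon of the triple bond. C9 goes with the terminal carbon C3, and O4 goes with C1, the carbon bearing the acetyl group. C9-S2 drops to a single bond. C3-C1 stands as a double bond in the product. S2 and O4 share a single bond on both sides of the arrow, and the product as drawn has no formal charges.

What does the product look like, then? It has a closed ring through C9, S2, O4, C1 and C3. C9 carries four different groups: hydrogen, the aryl ring, S2 and C3. Both acetyl groups are drawn the same on both sides of the arrow.

How high is the barrier to this step? Energies are electronic, at B3LYP-D3(BJ)/def2-SVP; the barrier is counted from the complex of the two partners; each number in a solvent rests on single points at the gas-phase geometries and is set against the gas phase; 0.5 kcal/mol or less counts as about the same. For this step the calculation finds a barrier of 15.1 kcal/mol in the gas phase. For acetonitrile, the conductor-like model leaves the barrier unchanged to the tenth of a kcal/mol; SMD lowers it by 0.9 kcal/mol: the first counts as about the same as in the gas phase. For toluene, the conductor-like model raises the barrier by 0.1 kcal/mol; SMD lowers it by 0.9 kcal/mol: the first counts as about the same as in the gas phase. Acetonitrile and toluene leave the barrier about where the other does, 0.1 kcal/mol apart, both in the conductor-like model. By charge is meant the IAO charge. As drawn, the labelled atoms are C9, S2, O4, C1 and C3: at them C9-C3 and O4-C1 form, C9-S2 drops to a single bond, C3-C1 becomes a double bond, and S2-O4, a single bond on both sides as drawn, completes the set of bonds that change. Signs aside, the labelled atoms bear 0.36 e less charge at the transition state than at the reactant end of the path. In every 100 steps computed alike whose labelled atoms bear over 0.10 e less charge, signs aside, at the transition state, acetonitrile in the conductor-like model lowers the barrier in 31, raises it in 34 and leaves it about the same in 35: this step belongs to the 35 with about the same barrier; in SMD acetonitrile lowers this step's barrier.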